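`FC(F)(F)/[CH:1]=[CH:4]/[CH:5]=[CH2:2].N#C[C:7]#[C:3]C#N`

Question: what does the barrier of this step mean, and how high is it?

C1 carries the trifluoromethyl group and is joined to C4, C4 is joined to C5, and C5 is joined to C2, the methylene end of the chain. C3 and C7 are the two alkyne carbons, and each of them carries a cyano group. The step as drawn is `FC(F)(F)/[CH:1]=[CH:4]/[CH:5]=[CH2:2].N#C[C:7]#[C:3]C#N>>N#C[C:7]1=[C:3](C#N)[C@H:1](C(F)(F)F)[CH:4]=[CH:5][CH2:2]1`. As drawn, from left to right, this step is a Diels-Alder reaction with an alkyne as the dienophile. Two bonds form, C2-C7 and C1-C3, and the product has a six-membered ring. C4-C1 and C2-C5 drop to a single bond, and C5-C4 rises to a double bond. In the product C3 and C7 are joined by a double bond, and both cyano groups stay on it.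

The forecaster reasoned that the two cyano groups would pull the empty orbital of the alkyne down. The forecaster judged the diene deactivated because the trifluoromethyl group on C1 would lower its filled orbital and widen the orbital gap. The diene should also have to pay for taking up the cisoid shape, a cost counted from the separated molecules. The forecaster concluded that the barrier would stand above that of the unsubstituted diene with this alkyne. For the reaction energy, the forecaster reasoned that pi bonds would be traded for new sigma bonds. It thought that the product double bond would stay conjugated with both cyano groups. The forecaster concluded that the step should run downhill.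

An energy needs a convention, and here the level is ωB97M-V/def2-TZVP//B3LYP-D3(BJ)/def2-SVP in the gas phase, the energies are given in electronic energy and a barrier is counted from the separated molecules, unless something else is named. For the saddle point of this step, the calculation gives a barrier of 20.3 kcal/mol above the separated molecules, in electronic energy at ωB97M-V/def2-TZVP//B3LYP-D3(BJ)/def2-SVP in the gas phase. The blind forecast of 21.0 kcal/mol for the barrier in electronic energy above the separated molecules at ωB97M-V/def2-TZVP//B3LYP-D3(BJ)/def2-SVP in the gas phase proved 0.7 kcal/mol too high, which counts as a hit.

The same saddle point carries other numbers once the level of theory is varied. The barrier in electronic energy above the separated molecules in the gas phase, always with the saddle point and the minima on both sides as optimised at B3LYP-D3(BJ)/def2-SVP, comes to 15.3 kcal/mol at B3LYP-D3(BJ)/def2-SVP, 23.0 kcal/mol at B3LYP/6-31G(d), 19.1 kcal/mol at M06-2X/6-311+G(d,p), 21.9 kcal/mol at ωB97X-D/def2-TZVP and 20.3 kcal/mol at ωB97M-V/def2-TZVP. Each of these values can also be read as a shift from the level of the geometries. Going from B3LYP-D3(BJ)/def2-SVP to B3LYP/6-31G(d)//B3LYP-D3(BJ)/def2-SVP, in electronic energy in the gas phase, raises the barrier, counted from the separated molecules, by 7.7 kcal/mol. In the same way, going from B3LYP-D3(BJ)/def2-SVP to M06-2X/6-311+G(d,p)//B3LYP-D3(BJ)/def2-SVP, in electronic energy in the gas phase, raises the barrier, counted from the separated molecules, by 3.8 kcal/mol. Likewise, going from B3LYP-D3(BJ)/def2-SVP to ωB97X-D/def2-TZVP//B3LYP-D3(BJ)/def2-SVP, in electronic energy in the gas phase, raises the barrier, counted from the separated molecules, by 6.6 kcal/mol.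

The medium is the last thing varied here, with the level of the geometries as the reference. At B3LYP-D3(BJ)/def2-SVP, in electronic energy, a conductor-like polarizable continuum model of acetonitrile in place of the gas phase lowers the barrier, counted from the separated molecules, by 3.3 kcal/mol. Next, at B3LYP-D3(BJ)/def2-SVP, in electronic energy, the SMD (solvation model based on density) continuum model of acetonitrile in place of the gas phase lowers the barrier, counted from the separated molecules, by 3.7 kcal/mol. Then, at B3LYP-D3(BJ)/def2-SVP, in electronic energy, a conductor-like polarizable continuum model of toluene in place of the gas phase lowers the barrier, counted from the separated molecules, by 1.7 kcal/mol. Finally, at B3LYP-D3(BJ)/def2-SVP, in electronic energy, the SMD (solvation model based on density) continuum model of toluene in place of the gas phase moves the barrier, counted from the separated molecules, by 0.9 kcal/mol: the two values count as about the same.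

Past the saddle point, the step leads to the ring `N#CC1=C(C#N)[C@H](C(F)(F)F)C=CC1`. The step has a reaction energy that comes to -62.5 kcal/mol between the minima at the two ends of the path, in electronic energy at B3LYP-D3(BJ)/def2-SVP in the gas phase. The same step shows a reaction energy that comes to -67.7 kcal/mol between the minima at the two ends of the path, in electronic energy at ωB97M-V/def2-TZVP//B3LYP-D3(BJ)/def2-SVP in the gas phase. Its balance is a reaction energy that comes to -68.1 kcal/mol between the separate, relaxed molecules of the two sides, in electronic energy at ωB97M-V/def2-TZVP//B3LYP-D3(BJ)/def2-SVP in the gas phase. The blind forecast of -52.0 kcal/mol for the reaction energy in electronic energy between the separate, relaxed molecules of the two sides at ωB97M-V/def2-TZVP//B3LYP-D3(BJ)/def2-SVP in the gas phase proved 16.1 kcal/mol too high.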